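`C[CH:1]=[N+:3]=[N-:6].CCO[C:4]#[CH:2]>>CCO[C:4]1=[CH:2][N:6]=[N:3][C@@H:1]1C`

`C[CH:1]=[N+:3]=[N-:6].CC(C)[C:4]#[CH:2]>>CC(C)[C:4]1=[CH:2][N:6]=[N:3][C@H:1]1C`

The pair shown is made of two reactions of a single class: from left to right as drawn, a 1,3-dipolar cycloaddition of a diazo compound to an alkyne each time.

In the ethoxy member and the isopropyl member alike, the left-hand side holds the diazo compound `C[CH:1]=[N+:3]=[N-:6]`, with C1 bonded to N3 and N3 to the end atom N6, beside an alkyne whose C2 bears hydrogen and whose C4 bears the varied group. Each right-hand side is one molecule, with a ring of five atoms: C1, N3, N6, C2 and C4. Two bonds are new there, C1-C4 and N6-C2. C1-N3 drops to a single bond, and C4-C2, triple on the left-hand side, is a double bond on the right-hand side. The one group changed is the substituent on C4: ethoxy, attached through its oxygen, in the ethoxy member; isopropyl, attached through its central carbon, in the isopropyl member. On each side it sits directly on C4, an atom whose bonds change, and it is next to C2 and, on the right-hand side, to C1.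

Lower means further towards the negative; at 1.0 kcal/mol or less apart, two reaction energies are too close to call; reactants and products keep their gas-phase structures, and the solvent model is applied to these in a single-point calculation; the reaction energies compared are electronic ones, from the single level B3LYP-D3(BJ)/def2-SVP; either member's reaction energy is a difference between the separate, relaxed molecules of the two sides: right-hand side less left-hand side.

In the gas phase the ethoxy member shows a reaction energy of -65.4 kcal/mol, the isopropyl member one of -56.0 kcal/mol: a difference of 9.4 kcal/mol, and the ethoxy member lies lower.

The ethoxy member's reaction energy in a conductor-like polarizable continuum model of toluene amounts to -66.4 kcal/mol, the isopropyl member's to -56.9 kcal/mol; the ethoxy member's reaction energy is the lower of the two, by 9.5 kcal/mol.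

On paper, the isopropyl member's reaction forwards and the ethoxy member's backwards add up to an exchange, whose energy is the isopropyl member's reaction energy less the ethoxy member's.

As the medium changes, the ethoxy member's reaction energy shifts by -1.0 kcal/mol, the isopropyl member's by -0.9 kcal/mol; the difference reads +9.4 kcal/mol in the gas phase and +9.5 kcal/mol in the conductor-like model of toluene and so changes by 0.1 kcal/mol.

For this class the count runs over 329 pairs, which draw on 315 reactions: 0.3 kcal/mol is the median size of a difference's change, 0.5 kcal/mol that of a reaction energy's shift; in eight pairs out of ten the change is 0.8 kcal/mol or less; a lower member can be named in the gas phase in 261 pairs: in the conductor-like model of toluene the same member is lower in 241, the other in none, and the call is too close in 20; that count includes this pair.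

If a further pair from the class is to be judged, the difference in the conductor-like model of toluene can be put equal to the one in the gas phase, a rule that is off by 0.8 kcal/mol or less eight times out of ten; in 241 of the 261 ranked pairs the lower member stays the same; single reaction energies are shifted more, but less than twice as much: 0.5 kcal/mol against 0.3 kcal/mol in the median; the accuracy of the continuum model is not what these counts test.

The rule, applied to this pair, misses by 0.1 kcal/mol, within the 0.8 kcal/mol allowed; the ethoxy member stays the lower member, in the gas phase and in the conductor-like model of toluene.

How often such an estimate holds was counted on some computed cases of the class; for further cases it may hold less often.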